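How high is the barrier when the ring in this molecule changes shape? Let me start with the drawing, which is worth reading slowly before any number comes in.

`C[C@]1(c2ccc(F)cc2)CN([C:5](=O)[CH:7]2[CH2:1][CH2:3][N:2]([C:6](=O)[NH2:4])[CH2:9][CH2:8]2)C[C@H]1c1ccc(C(O)(C(F)(F)F)C(F)(F)F)cc1`

The moving part is the piperidine ring C1-C3-N2-C9-C8-C7. At N2 it carries a urea group, with carbonyl carbon C6 and its amino nitrogen N4. Across the ring, C7 carries the amide carbonyl C5, which ties it to the nitrogen of a pyrrolidine. That pyrrolidine bears a methyl group, a fluorophenyl ring and a second phenyl ring ending in a tertiary alcohol with trifluoromethyl groups. What happens here is a piperidine ring leaving its chair. In the chair, C5 on C7 is equatorial. From the chair the ring passes to a boat-like form. The energies and coordinates are those of OrbMol v2 (a neural network potential).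

The forecaster looked first at N2, where the urea carbonyl C6 held the nitrogen close to planar and took away the usual axial and equatorial distinction there. That made torsions about N2 softer than in a saturated carbocycle, and the forecaster judged the chair somewhat easier to distort than in cyclohexane, although the partial double bond added strain with C3 and C9 as they twisted. At the far end, the forecaster gave the amide on C7 a pseudo-equatorial or isoclinal position in a twist-boat, free of a severe flagpole clash but paying through gauche contacts with C1 and C8. The large aryl-bearing pyrrolidine, well away from the ring, was taken for a spectator. The crossing was pictured as a half-chair-like eclipsing one, a little below the classic carbocyclic value, with the twist-boat clearly uphill of the chair. A weak contact between the urea amino hydrogens and the C5 oxygen looked geometrically hard across the ring, and the forecaster allowed it only slight stabilisation.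

Now for the calculation. Numbers mean gas-phase electronic energy, measured from the first minimum. Leaving the chair takes a climb of 6.0 kcal/mol to the saddle point. The barrier belongs to a single initial conformer. For the barrier the guess was 9.5 kcal/mol, 3.5 kcal/mol too high. The second minimum sits 3.0 kcal/mol above the first. From there the ring needs 3.0 kcal/mol for the reverse step. On the end minus the start the forecaster said 4.5 kcal/mol, which is 1.5 kcal/mol too high.

The geometry along the path is worth a look too. The total pucker of the ring goes from 0.55 Å in the chair to 0.61 Å in the transition structure and to 0.74 Å in the boat-like form. In the chair the sum of the three bond angles at N2 is about 360°, at the transition state 360°, in the boat-like form about 360°. The departure from flat about N2-C6 is about 5° in the transition state. The potential imitates ωB97M-V in def2-TZVPD. Every bond in the drawing stays in place along this path. Other ways out of this chair, and the other chair, were not computed.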